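`CC(C)[C@@H:7]([CH2:6][CH:3]=[CH2:1])[CH:2]=[CH2:5]>>CC(C)/[CH:7]=[CH:2]\[CH2:5][CH2:1][CH:3]=[CH2:6]`

`C[Si](C)(C)[C@H:7]([CH2:6][CH:3]=[CH2:1])[CH:2]=[CH2:5]>>C[Si](C)(C)/[CH:7]=[CH:2]\[CH2:5][CH2:1][CH:3]=[CH2:6]`

The two reactions shown share their class: either one, taken from left to right as drawn, is a Cope rearrangement.

The single change between the two structures is the group on C7: an isopropyl group in the isopropyl member, a trimethylsilyl group in the trimethylsilyl member. On the left-hand side of each reaction stands an open chain of six carbons, running C1, C3, C6, C7, C2, C5, with a double bond at each end, C1-C3 and C2-C5. On the right-hand side stands an open chain of six carbons in a new sequence, running C6, C3, C1, C5, C2, C7. In both members, C1-C5 forms, a new carbon-carbon single bond between the two ends of the original chain, and C6-C7 breaks. C3-C6 rises to a double bond, and so does C7-C2. C1-C3 drops to a single bond, and so does C2-C5. The varied group sits directly on an atom whose bonds change. On the left-hand side, its carbon C7 is an interior chain atom bonded to C6, C2 and one hydrogen. On the right-hand side, C7 is the end of the chain, a carbon of the double bond C7-C2.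

The four numbers rest on the structures optimised in the gas phase; either member's reaction energy is a difference between the reactant and the product, each at its lowest located minimum: right-hand side less left-hand side; neither the kind of energy nor the level changes: each number is an electronic reaction energy at B3LYP-D3(BJ)/def2-SVP; which member has the lower, that is the more negative, reaction energy is said only for differences above 1.0 kcal/mol. The reaction energies in the gas phase are -2.3 kcal/mol (the isopropyl member) and -1.1 kcal/mol (the trimethylsilyl member); the difference comes to 1.2 kcal/mol, and the lower value belongs to the isopropyl member. In a conductor-like polarizable continuum model of acetonitrile, -2.4 kcal/mol is computed as the reaction energy of the isopropyl member, -0.8 kcal/mol as that of the trimethylsilyl member; the difference comes to 1.6 kcal/mol, and the lower value belongs to the isopropyl member. On paper, the trimethylsilyl member's reaction forwards and the isopropyl member's backwards add up to an exchange, whose energy is the trimethylsilyl member's reaction energy less the isopropyl member's. As the medium changes, the isopropyl member's reaction energy shifts by -0.1 kcal/mol, the trimethylsilyl member's by +0.3 kcal/mol: the difference goes from +1.2 kcal/mol to +1.6 kcal/mol, a change of 0.4 kcal/mol. In this class, where 218 pairs of 172 reactions are counted, one reaction energy shifts by 0.3 kcal/mol and a pair's difference by 0.3 kcal/mol (median sizes); in eight pairs out of ten the difference changes by 0.7 kcal/mol at most; for the 157 pairs that can be ranked in the gas phase, the ranking in the conductor-like model of acetonitrile is the same in 147, reversed in none and too close to call in 10; this pair was itself counted. If a further pair from the class is to be judged, the difference in the conductor-like model of acetonitrile can be put equal to the one in the gas phase, a rule that is off by 0.7 kcal/mol or less eight times out of ten; of the 157 ranked pairs the ranking survives in 147; in this class one reaction energy alone shifts no more than a difference changes: 0.3 kcal/mol against 0.3 kcal/mol in the median; agreement between the two settings is counted; the accuracy of the continuum model is a separate matter. Carried over unchanged, this pair's difference would be off by 0.4 kcal/mol, within the 0.7 kcal/mol allowed; the isopropyl member stays the lower member, in the gas phase and in the conductor-like model of acetonitrile.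

How often such an estimate holds was counted on some computed cases of the class; for further cases it may hold less often.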